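`c1cc([C:5]([CH:4]=[C:6]=[O:3])=[O:2])ccn1.C[C:10]#[CH:1]>>C[c:10]1[c:6](=[O:3])[cH:4][c:5](-c2ccncc2)[o:2][cH:1]1`

`Br[C:5]([CH:4]=[C:6]=[O:3])=[O:2].C[C:10]#[CH:1]>>C[c:10]1[c:6](=[O:3])[cH:4][c:5](Br)[o:2][cH:1]1`

One class holds both reactions shown: taken from left to right as drawn, either one is a [4+2] cycloaddition of an alpha-oxoketene with an alkyne to a 4H-pyran-4-one.

The 4-pyridyl member and the bromo member share their alkyne, which carries a methyl group on C10 and a hydrogen on C1, and the chain O2, C5, C4, C6, O3 of their alpha-oxoketene. On the left-hand side of each stand two separate molecules, the alpha-oxoketene and the alkyne. On the right-hand side stands one molecule, with a six-membered ring that holds one oxygen. Two bonds are new on the right-hand side, O2-C1 and C6-C10, and they close the ring through C10, C6, C4, C5, O2 and C1. No bond of the left-hand side is gone altogether. O2-C5 drops to a single bond, C4-C6 drops to a single bond, and C5-C4 rises to a double bond; C1-C10, triple on the left-hand side, is double on the right-hand side. The one group that differs is the substituent on C5: a 4-pyridyl ring in the 4-pyridyl member, a bromine atom in the bromo member. On the left-hand side it sits on the carbonyl carbon, itself an atom whose bonds change. On the right-hand side it sits on the same atom, now a ring carbon between O2 and C4, next to O2, one end of the new bond O2-C1.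

Which member has the lower, that is the more negative, reaction energy is said only for differences above 1.0 kcal/mol; the same structures, those optimised in the gas phase, are used in both media; a reaction energy is, for both members, the difference between the separate, relaxed molecules of the two sides, left-hand side subtracted from right-hand side; the four reaction energies are electronic energies, computed at B3LYP-D3(BJ)/def2-SVP.

In the gas phase the reaction energy of the 4-pyridyl member is -63.1 kcal/mol and that of the bromo member -50.0 kcal/mol; the difference comes to 13.1 kcal/mol, and the lower value belongs to the 4-pyridyl member.

In a conductor-like polarizable continuum model of toluene, -62.4 kcal/mol is computed as the reaction energy of the 4-pyridyl member, -49.2 kcal/mol as that of the bromo member; the two differ by 13.2 kcal/mol, with the 4-pyridyl member the lower.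

Subtracting the 4-pyridyl member's reaction energy from the bromo member's gives the energy of a formal exchange: the bromo member's reaction forwards, the 4-pyridyl member's backwards.

From the gas phase to the conductor-like model of toluene, +0.7 kcal/mol is the shift of the 4-pyridyl member's reaction energy and +0.8 kcal/mol that of the bromo member's; the difference reads +13.1 kcal/mol in the gas phase and +13.2 kcal/mol in the conductor-like model of toluene and so changes by 0.1 kcal/mol.

For 333 pairs from 229 reactions of the class, this change of medium shifts a reaction energy by 0.6 kcal/mol and the difference within a pair by 0.2 kcal/mol, median sizes; in eight pairs out of ten the difference changes by at most 0.5 kcal/mol; 217 pairs can be ranked in the gas phase, and in the conductor-like model of toluene the ranking is unchanged in 207, reversed in none and lost, as too close, in 10; this pair is part of that count.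

Looking ahead to the next pair of this class, take the difference as it stands in the gas phase and use that value in the conductor-like model of toluene: eight pairs out of ten stay within 0.5 kcal/mol; the ranking is kept in 207 of 217 ranked pairs; the 0.2 kcal/mol of a difference compares with 0.6 kcal/mol for a reaction energy on its own: at least double; the counts compare one setting with the other and give no verdict on the continuum model.

This pair: a change of 0.1 kcal/mol in the difference, within the 0.5 kcal/mol that covers eight pairs in ten; and the 4-pyridyl member keeps the lower reaction energy from the gas phase to the conductor-like model of toluene.

How often such an estimate holds was counted on some computed cases of the class; for further cases it may hold less often.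

On the same geometries the more reliable ωB97M-V/def2-TZVP gives gas-phase reaction energies of -56.1 kcal/mol for the 4-pyridyl member and -45.6 kcal/mol for the bromo member.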